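`C1[C@H](Nc2c(CC1)ccc(C(=O)Nc1ccc(cc1)/C(N)=N\[H])c2)[CH2:9].[CH2:3]=[CH:7]C#N`

The bonds at issue are C9-C3 and C3-C7, in the step `C1[C@H](Nc2c(CC1)ccc(C(=O)Nc1ccc(cc1)/C(N)=N\[H])c2)[CH2:9].[CH2:3]=[CH:7]C#N>>c12CCC[C@H](Nc2cc(C(=O)Nc2ccc(cc2)/C(=N\[H])N)cc1)[CH2:9][CH2:3][CH:7]C#N`. C9-C3 is the new bond, C3-C7 drops to a single bond, and the drawing marks no bond as broken. The drawing shows an addition of a carbon radical to an alkene with an acceptor group.

Consider first what surrounds the reacting atoms. C9 is a methylene end, attached to the ring carbon next to the ring nitrogen. The ring holding that nitrogen has seven atoms and is fused to a benzene ring, which carries an amide link to a second benzene ring bearing the amidine group. In the acrylonitrile, C3 is the unsubstituted methylene end of the alkene, and C7 bears the cyano group. In the product, C3 stands between C9 and C7, and C7 is drawn as the radical centre, bonded to the cyano group.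

How close do C9 and C3 stand at the transition state, and what length does C3-C7 have there? In the acrylonitrile, the alkene shows a C3-C7 length of 1.33 Å in the path's first minimum. The calculation places C9-C3 measuring 2.34 Å at the transition state, beside C3-C7 measuring 1.35 Å at the saddle point. The matching pair of lengths is C9-C3 measuring 1.54 Å at the path's product end and C3-C7 measuring 1.49 Å at the end of the path.

How high is the climb, and where does the step finish? For the energies, barriers count from the two partners' complex, as gas-phase electronic energy. Both geometries and energies were obtained with OrbMol v2, a neural network potential. This addition has a barrier of 3.5 kcal/mol. The energy balance of the step is a reaction energy of -32.9 kcal/mol, from one end of the path to the other. A single conformer and arrangement of the partners was followed, and a lower one is not ruled out. The potential was fitted to ωB97M-V in def2-TZVPD.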